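I start from the bonds that must be made and broken, so I write the step down: `COC(=O)[C:6]1=[CH:9][C@H:11]2[C:7](=O)[O:4][C@@H:8]1[CH:10]=[C:2]2C>>COC(=O)[c:6]1[cH:9][cH:11][c:2](C)[cH:10][cH:8]1.O=[C:7]=[O:4]`. Two bonds break, C11-C7 and C8-O4. No bond forms between atoms that start apart. C7 and O4 leave as carbon dioxide, and O4-C7 rises to a double bond. The bridge is gone then, and C11 and C8 stay in the carbon ring. That ring runs C6, C9, C11, C2, C10, C8. C6 bears the ester group and C2 the methyl group. The product has a six-membered aromatic ring with those two groups opposite each other. C11-C9, C11-C2, C6-C8 and C8-C10 gain double-bond character. C9-C6 and C2-C10 are drawn double in the reactant.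

As drawn, from left to right, this step is a retro-Diels-Alder loss of carbon dioxide from the bicyclic adduct of a 2-pyrone and an alkyne.

Now the open questions. How high is the saddle point between these two ends? What happens to that number when I change the kind of energy? What happens when I change the level?

I fix my convention now. Unless something else is named, an energy here is an electronic energy at ωB97M-V/def2-TZVP on geometries from B3LYP-D3(BJ)/def2-SVP in the gas phase, and a barrier is counted from the reactant at its lowest located minimum. The calculation gives an 18.3 kcal/mol barrier in electronic energy above the reactant at its lowest located minimum at ωB97M-V/def2-TZVP//B3LYP-D3(BJ)/def2-SVP in the gas phase.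

I take the kinds of energy one at a time, and zero-point energy comes next. With it I have a 16.5 kcal/mol barrier in electronic energy with zero-point energy above the reactant at its lowest located minimum at ωB97M-V/def2-TZVP//B3LYP-D3(BJ)/def2-SVP in the gas phase. Going from electronic energy to electronic energy with zero-point energy at B3LYP-D3(BJ)/def2-SVP in the gas phase lowers the barrier, counted from the reactant at its lowest located minimum, by 1.8 kcal/mol.

Enthalpy is my next stop. Here I write down a 16.6 kcal/mol barrier in enthalpy above the reactant at its lowest located minimum at ωB97M-V/def2-TZVP//B3LYP-D3(BJ)/def2-SVP in the gas phase. Going from electronic energy to enthalpy at B3LYP-D3(BJ)/def2-SVP in the gas phase lowers the barrier, counted from the reactant at its lowest located minimum, by 1.7 kcal/mol.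

Next comes the quantity that enters the rate constant of the step directly.

I note a 16.3 kcal/mol barrier in free energy (harmonic, 1 atm) above the reactant at its lowest located minimum at ωB97M-V/def2-TZVP//B3LYP-D3(BJ)/def2-SVP in the gas phase. Going from electronic energy to free energy (harmonic, 1 atm) at B3LYP-D3(BJ)/def2-SVP in the gas phase lowers the barrier, counted from the reactant at its lowest located minimum, by 2.0 kcal/mol.

Then I change the treatment of the low modes, and I get a 16.3 kcal/mol barrier in free energy (low modes after Grimme, 1 atm) above the reactant at its lowest located minimum at ωB97M-V/def2-TZVP//B3LYP-D3(BJ)/def2-SVP in the gas phase.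

The standard state is the remaining switch. With harmonic modes I record a 16.3 kcal/mol barrier in free energy (harmonic, 1 M) above the reactant at its lowest located minimum at ωB97M-V/def2-TZVP//B3LYP-D3(BJ)/def2-SVP in the gas phase. With the Grimme treatment I record a 16.3 kcal/mol barrier in free energy (low modes after Grimme, 1 M) above the reactant at its lowest located minimum at ωB97M-V/def2-TZVP//B3LYP-D3(BJ)/def2-SVP in the gas phase.

Now I hold the geometries still and change only the level. The barrier in electronic energy above the reactant at its lowest located minimum in the gas phase, always with the saddle point and the minima on both sides as optimised at B3LYP-D3(BJ)/def2-SVP, comes to 13.8 kcal/mol at B3LYP-D3(BJ)/def2-SVP, 13.1 kcal/mol at B3LYP-D3(BJ)/6-31G(d), 18.5 kcal/mol at M06-2X/6-311+G(d,p), 17.3 kcal/mol at ωB97X-D/def2-TZVP and 18.3 kcal/mol at ωB97M-V/def2-TZVP. What does each shift come to against the level of the geometries? Going from B3LYP-D3(BJ)/def2-SVP to B3LYP-D3(BJ)/6-31G(d)//B3LYP-D3(BJ)/def2-SVP, in electronic energy in the gas phase, moves the barrier, counted from the reactant at its lowest located minimum, by 0.7 kcal/mol, which counts as about the same. Going from B3LYP-D3(BJ)/def2-SVP to M06-2X/6-311+G(d,p)//B3LYP-D3(BJ)/def2-SVP, in electronic energy in the gas phase, raises the barrier, counted from the reactant at its lowest located minimum, by 4.7 kcal/mol. Going from B3LYP-D3(BJ)/def2-SVP to ωB97X-D/def2-TZVP//B3LYP-D3(BJ)/def2-SVP, in electronic energy in the gas phase, raises the barrier, counted from the reactant at its lowest located minimum, by 3.5 kcal/mol.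

Where does the step lead? The step shows a reaction energy of -50.9 kcal/mol in electronic energy between the minima at the two ends of the path at B3LYP-D3(BJ)/def2-SVP in the gas phase. It also shows a reaction energy of -45.8 kcal/mol in electronic energy between the minima at the two ends of the path at ωB97M-V/def2-TZVP//B3LYP-D3(BJ)/def2-SVP in the gas phase.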